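`C=C([N:4]=C)/[C:8](C)=[CH:2]\N`

C2-N4 and C8-C2 are the bonds at stake in `C=C([N:4]=C)/[C:8](C)=[CH:2]\N>>C=C1[N+:4](=C)[C@@H:2](N)[C-:8]1C`. This step is classed by the bonds that change in it: a carbon-nitrogen bond forms and a carbon-carbon double bond becomes a single bond; the other members are steps that start from one molecule, taken from a public data set and computed anew, that share this pattern. In the steps of one class the same bonds change and the same ones share an atom; the members have at most 10 non-hydrogen atoms. The reactant is an open-chain molecule built round an unlabelled carbon that carries a methylene group by a double bond and is joined by single bonds to N4 and to C8. N4 is an imine nitrogen with a double bond to a second methylene group. C8 carries a methyl group and has a double bond to C2, and C2 carries one hydrogen and an amino group. That end of the chain is an enamine. Along the chain, C8 and the unlabelled carbon lie between C2 and N4. In the step, C2-N4 forms and C8-C2 drops to a single bond. What is new in the product is a four-membered ring of N4, C2, C8 and the unlabelled carbon, with the methylene group on that carbon standing outside the ring. N4 now has three carbon neighbours and a formal positive charge. C8 bears a formal negative charge beside its methyl group. C2 is a saturated stereocentre with hydrogen, the amino group, N4 and C8 around it. The two charged atoms lie across the ring from each other. On geometries from B3LYP-D3(BJ)/def2-SVP throughout: electronic energies in the gas phase, with barriers from the minimum at the reactant end of the path. +2.5 kcal/mol: by so much this step's barrier moves from B3LYP-D3(BJ)/def2-SVP, 57.5 kcal/mol, to ωB97M-V/def2-TZVP, 60.0 kcal/mol. The class's own record, 96 steps computed alike: a median move of -0.5 kcal/mol, eight of ten from -3.4 kcal/mol to +2.8 kcal/mol: this step lies inside that span. A small median move, -0.5 kcal/mol: the allowance is what to mind; for a next step computed alike expect the barrier at ωB97M-V/def2-TZVP within 3.3 kcal/mol of its barrier at B3LYP-D3(BJ)/def2-SVP plus the class's median: in the class itself that held for eight of ten or more of the steps. If nothing is added, this step's barrier at B3LYP-D3(BJ)/def2-SVP is 2.5 kcal/mol off the one at ωB97M-V/def2-TZVP; the class's median added gives a sum of 57.0 kcal/mol, 3.0 kcal/mol away: within the allowance; for this one step adding the median widens the miss. This step is one of the 96 steps counted.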